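Where on its path does the saddle point of this step lie, and how does that compare with other steps of its class?

Let us begin with the bonds to be made and broken, and read them off the drawing: `FC(F)(F)[C:5]#[N+:4][S-:1].C[C:8](c1cccnc1)=[CH2:7]>>C[C@@:8]1(c2cccnc2)[S:1][N:4]=[C:5](C(F)(F)F)[CH2:7]1`. Two bonds form, C5-C7 and S1-C8. No bond breaks outright, though two bonds change as drawn, and we will come to those. As drawn, from left to right, this step is a 1,3-dipolar cycloaddition of a nitrile sulfide to an alkene.

Take the two molecules one at a time. One is `FC(F)(F)[C:5]#[N+:4][S-:1]`, with three reacting atoms in a row. S1 stands at the end and carries the formal negative charge. N4 stands in the middle and carries the formal positive charge. C5 is joined to N4 by a triple bond as drawn, and it bears a trifluoromethyl group.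

The other is `C[C:8](c1cccnc1)=[CH2:7]`, an alkene whose double bond runs between C7 and C8. C7 is a methylene end, with two hydrogens and no other group. C8 bears two groups: a methyl group and a pyridine ring, joined through a ring carbon meta to the ring nitrogen.

Now pair the ends. C5 of the nitrile sulfide meets C7 of the alkene, and C5-C7 is the new bond on that side. On the other side S1 meets C8, and S1-C8 is the new bond there. In the same step, C7-C8 drops to a single bond. C5-N4, a triple bond in the drawing of the reactant, stands as a double bond in the drawing of the product. S1 stays joined to N4, and every group stays on its atom.

Walk round the product, `C[C@@:8]1(c2cccnc2)[S:1][N:4]=[C:5](C(F)(F)F)[CH2:7]1`. It holds a ring of five atoms: S1, N4, C5, C7 and C8. The formal charges of the reactant are gone from the drawing. C5 keeps its trifluoromethyl group and has a double bond to N4 and a single bond to C7. C7 is a methylene group between C5 and C8. C8 carries four different groups: S1, C7, the methyl group and the pyridine ring, and it is drawn with one configuration. One new bond thus joins the carbon bearing the trifluoromethyl group to a carbon with no substituent, and the other joins sulfur to a carbon with two substituents.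

Counted from the complex of the two partners, the energies are electronic, at B3LYP-D3(BJ)/def2-SVP in the gas phase; how far a bond has come is measured by the share made of its change in Wiberg bond order from end to end of the path. The barrier comes to 6.3 kcal/mol, the reaction energy to -42.8 kcal/mol. The saddle point has C5-C7 at 2.20 Å (bond order 0.28) and S1-C8 at 3.24 Å (bond order 0.14). There the two forming bonds have come 22% of their way on the mean; in its class, 410 steps computed alike, the median is 27% and eight of ten lie between 22% and 32%: this step lies at the lower edge of that span, within a point of its end. Of these steps the half with a reaction energy of -33.6 kcal/mol or under has its saddle points at a median of 26%, the other half at 29%: in this class the bonds have come less far at the saddle points of the more downhill steps; this step is of the more downhill half. Three classes computed alike, in the order of their median reaction energies, each with that median and with the median of how far the bonds have come at its saddle points: this step's class, 410 steps: -33.6 kcal/mol, 27%; a 1,3-dipolar cycloaddition of an azimine to an alkene, 45 steps: -26.9 kcal/mol, 39%; a retro-Diels-Alder loss of an alkyne from a 7-oxanorbornadiene to a furan, 90 steps: +11.2 kcal/mol, 60%. Eight of ten or more of the steps of this step's class keep within 5 points of its median; allow for as much on a next step of the class; less far the more downhill that next step is. With the geometries unchanged, a better level, ωB97M-V/def2-TZVP, gives this step a barrier of 10.3 kcal/mol and a reaction energy of -53.7 kcal/mol. At ωB97M-V/def2-TZVP the median reaction energy for this step's class would be about -44 kcal/mol in place of -33.6 kcal/mol.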